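Let us put the allyl member on the board and read it slowly: `C=CC[N+:6](=[CH2:8])[O-:2].O=C1OC[CH:7]=[CH:9]1>>C=CC[N:6]1[CH2:8][C@H:7]2COC(=O)[C@H:9]2[O:2]1`. The dipole is `C=CC[N+:6](=[CH2:8])[O-:2]`, and its chain of atoms runs C8, N6, O2. C8 is a bare methylene end, double-bonded to N6. N6 bears a formal positive charge, and O2, with a formal negative charge, hangs on N6 by a single bond. The other molecule is `O=C1C=CCO1`, a ring of five atoms with an ester linkage inside it. In labelled form, `O=C1OC[CH:7]=[CH:9]1`, its double bond joins C7 and C9. C9 sits next to the carbonyl carbon of the ester, and C7 sits next to the ring methylene that leads on to the ring oxygen.

What has to happen can be read straight from the drawing. C8-C7 forms and O2-C9 forms, and these two new bonds close a ring of five atoms: O2, N6, C8, C7, C9. C8-N6 drops to a single bond, and C7-C9 drops to a single bond. The new ring shares C7 and C9 with the ring that was already there.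

Every member of the series does this with the same five atoms and the same labels. One thing changes: the group on N6. The phenyl member has `[CH2:8]=[N+:6]([O-:2])c1ccccc1`, the cyclopropyl member `[CH2:8]=[N+:6]([O-:2])C1CC1`, and the (methoxycarbonyl)methyl member `[CH2:8]=[N+:6]([O-:2])CC(=O)OC`. The varied group stands on the middle atom of the dipole. N6 takes part in neither new bond, though C8 and O2, which do, are its direct neighbours. As drawn, the four groups fall into two pairs. In the phenyl and cyclopropyl members a ring carbon is bonded directly to N6, in a ring of six atoms in one and of three atoms in the other. In the allyl and (methoxycarbonyl)methyl members a methylene carbon is bonded to N6, and that carbon is joined in turn to a carbon-carbon double bond in one and to an ester carbonyl carbon in the other.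

Three questions are open for us. How high is the barrier for each group? What else changes from member to member along with it? And what do the transition states look like?

Before we write any energy, one convention: unless the sentence names something else, read every energy as electronic energy at ωB97M-V/def2-TZVP on geometries from B3LYP-D3(BJ)/def2-SVP in the gas phase and every barrier as measured from the separated molecules. Set the allyl member beside the phenyl member: the barrier in electronic energy above the separated molecules at ωB97M-V/def2-TZVP//B3LYP-D3(BJ)/def2-SVP in the gas phase for the phenyl member, 8.7 kcal/mol, is lower than that for the allyl member, 12.1 kcal/mol. Now the cyclopropyl member beside the (methoxycarbonyl)methyl member: the barrier in electronic energy above the separated molecules at ωB97M-V/def2-TZVP//B3LYP-D3(BJ)/def2-SVP in the gas phase for the (methoxycarbonyl)methyl member, 11.5 kcal/mol, is lower than that for the cyclopropyl member, 12.7 kcal/mol. Those four barriers give a range of 4.0 kcal/mol between the lowest and the highest value of the barrier in electronic energy above the separated molecules at ωB97M-V/def2-TZVP//B3LYP-D3(BJ)/def2-SVP in the gas phase in the series.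

Now one quantity at a time. Does the reaction energy go along with the barrier? In rising order of the reaction energy in electronic energy between the separate, relaxed molecules of the two sides at ωB97M-V/def2-TZVP//B3LYP-D3(BJ)/def2-SVP in the gas phase: the phenyl member, -33.6 kcal/mol; the allyl member, -30.9 kcal/mol, and the (methoxycarbonyl)methyl member, -30.6 kcal/mol, and the cyclopropyl member, -30.3 kcal/mol, about the same.

Then we turn to the saddle points themselves, with a word on the measure: bond orders are Wiberg bond orders in the IAO basis, at B3LYP-D3(BJ)/def2-SVP. Where on the path do they stand? The transition state is early in all four members. How much of the bond change has happened there? The two forming bonds have made 36% of their change in bond order on average at the transition state of the phenyl member, and the two forming bonds have made 39% of their change in bond order on average at the transition state of the cyclopropyl member. Next to those two, the two forming bonds have made 39% of their change in bond order on average at the transition state of the (methoxycarbonyl)methyl member, and the two forming bonds have made 40% of their change in bond order on average at the transition state of the allyl member.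

How evenly do the two new bonds change? The optimised structures have a synchronicity of 0.78 at the transition state of the phenyl member and a synchronicity of 0.78 at the transition state of the (methoxycarbonyl)methyl member. Beside these stand a synchronicity of 0.77 at the transition state of the allyl member and a synchronicity of 0.72 at the transition state of the cyclopropyl member. Which of the two new bonds has come further in the cyclopropyl member? C8-C7 is further along than O2-C9 at the transition state of the cyclopropyl member.

Now the distances themselves, one bond at a time. For the new bond O2-C9, in rising order of the length of O2-C9 at the transition state: the allyl member, 2.20 Å, and the (methoxycarbonyl)methyl member, 2.21 Å, and the phenyl member, 2.22 Å, about the same; the cyclopropyl member, 2.26 Å. Then for the new bond C8-C7, in rising order of the length of C8-C7 at the transition state: the cyclopropyl member, 1.99 Å; the (methoxycarbonyl)methyl member, 2.03 Å, and the allyl member, 2.03 Å, about the same; the phenyl member, 2.08 Å.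

Does the barrier go along with the C8-C7 distance at the transition state?

Among the four members, in every pair that differs in both, the lower barrier in electronic energy above the separated molecules at ωB97M-V/def2-TZVP//B3LYP-D3(BJ)/def2-SVP in the gas phase goes with the longer C8-C7 distance at the transition state.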